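Start with the groups on the reacting atoms, as you see them in this reaction: `Clc1ccccc1[C:1]1=[C:5](Cl)[C:6](=[O:10])[C:2](=[O:7])[O:8]1>>[O+:7]#[C-:2].Clc1ccccc1[C:1](=[O:8])[C:5](Cl)=[C:6]=[O:10]`. What does C1 carry? It bears a phenyl ring, and that phenyl ring has a chlorine on the ring carbon right beside the point of attachment. C1 is also joined to O8 and, by the drawn double bond, to C5. And C5? It carries a chlorine of its own, and its other ring neighbour is C6. C6 bears O10 as a carbonyl oxygen and is joined to C2. C2 bears O7 as a second carbonyl oxygen and is joined to O8, and you can read O7, C2 and O8 as an ester group. The ring as drawn has five atoms, four carbons and one oxygen. You find no hydrogen on any of them.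

As drawn, from left to right, this step is a loss of carbon monoxide from a furan-2,3-dione to an alpha-oxoketene.

What has to change between left and right? One molecule goes in and two come out. Two bonds break, both of them at C2: O8-C2 and C2-C6. Which bond forms between atoms that were apart? None does: every other change is a change of order between atoms already joined. C2 and O7 leave as carbon monoxide, `[C-:2]#[O+:7]`, and C2-O7 rises to a triple bond. What becomes of the rest of the ring? It opens into a chain. O8 stays on C1, and O8-C1 rises to a double bond. C5-C1 drops to a single bond. C6-C5 rises to a double bond. C6-O10 is drawn double on both sides of the arrow. Now read the second product, `[O:10]=[C:6]=[C:5](Cl)[C:1](=[O:8])c1ccccc1Cl`. C1 is a ketone carbon that still holds the chlorinated phenyl ring. C5 still holds its chlorine and stands between that ketone carbon and C6. The ketene unit runs from C5 through C6 to O10.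

Counted from the minimum at the reactant end of the path, the energies are electronic, at B3LYP-D3(BJ)/def2-SVP in the gas phase; how far a bond has come is measured by the share made of its change in Wiberg bond order from end to end of the path. The step has a barrier of 31.3 kcal/mol and a reaction energy of +22.0 kcal/mol. At the saddle point O8-C2 measures 2.15 Å (bond order 0.20) and C2-C6 measures 2.12 Å (bond order 0.32). The 158 steps of its class, computed alike, have a median of 69% for how far the two breaking bonds have come at the saddle point, and eight of ten lie between 65% and 74%; here it is 72% on the mean: this step lies inside that span. Of these steps the half with a reaction energy of +18.8 kcal/mol or under has its saddle points at a median of 67%, the other half at 72%: in this class the bonds have come less far at the saddle points of the less uphill steps; this step is of the more uphill half. Beside two other classes computed alike, from the most downhill on, each with its median reaction energy and the median of how far the bonds have come at its saddle points: 274 steps of the kind a retro-Diels-Alder loss of dinitrogen from a 3,6-dihydropyridazine to a diene: -31.5 kcal/mol, 38%; 415 steps of the kind a 1,3-dipolar cycloaddition of a nitrone to an alkene: -20.9 kcal/mol, 39%; this step's own class, 158 steps: +18.8 kcal/mol, 69%. In 78 of every 100 steps of this step's class the bond that stands in O8-C2's place is further along at the saddle point than the one in C2-C6's, in 0 the other way round; in 22 the two are level or no call can be made; in this step O8-C2 is the further along. A next step of this step's class has 5 points to allow for around the class's median: eight of ten or more of its steps keep within that; less far the less uphill that next step is.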